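Which bonds change in the step `Clc1cccc([C@H:2]2[CH:8]=[CH:6][CH2:9][N:5]=[N:1]2)c1>>Clc1cccc(/[CH:2]=[CH:8]/[CH:6]=[CH2:9])c1.[N:5]#[N:1]`, and how high is its barrier?

C2-N1 and C9-N5 have to break, and these are the only two bonds that are lost outright. No bond forms between atoms that stand apart in the reactant; every other change is a change of bond order among atoms already joined. C2-C8 rises to a double bond, C6-C9 rises to a double bond, N5-N1 rises to a triple bond and C8-C6 drops to a single bond.

The structures show where these changes lie. The reactant `Clc1cccc([C@H:2]2[CH:8]=[CH:6][CH2:9][N:5]=[N:1]2)c1` is a six-membered ring of four carbons and two nitrogens, and going round it one meets C2, C8, C6, C9, N5 and N1, with N1 joined back to C2. It holds two double bonds, one between N5 and N1 and one between C8 and C6. C2 and C9 are the two saturated ring carbons: C2 bears a hydrogen and the meta-chlorophenyl group and is the stereocentre, while C9 is a methylene carbon. Each nitrogen is bonded to one of these saturated carbons, so the nitrogen pair is held in the ring by exactly the two bonds that break.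

Cutting both sets the nitrogen pair free as `N#N`. The carbons C2, C8, C6 and C9 stay linked as an open chain. That chain starts as single, double, single and ends as double, single, double, which gives the diene `[CH2:9]=[CH:6]/[CH:8]=[CH:2]/c1cccc(Cl)c1`, with the aryl group on C2 and a terminal methylene at C9. The stereocentre at C2 is gone in the product, and the double bond between C2 and C8 is drawn with the aryl group and C6 on opposite sides. The aryl ring and its chlorine pass through the step unchanged.

How high the step stands is the remaining question.

Each number in a solvent rests on single points at the gas-phase geometries, in electronic energy at B3LYP-D3(BJ)/def2-SVP, and is set against the gas phase; the barrier is counted from the minimum at the reactant end of the path; up to 0.5 kcal/mol counts as about the same. The calculation gives a barrier of 5.9 kcal/mol in the gas phase. In the conductor-like model acetonitrile raises the barrier by 1.1 kcal/mol and toluene raises it by 0.7 kcal/mol. In SMD acetonitrile raises the barrier by 1.7 kcal/mol and toluene raises it by 1.1 kcal/mol. Between the conductor-like model and SMD the barrier differs most for acetonitrile: by 0.6 kcal/mol, SMD's being the higher. By charge is meant the IAO charge. The labelled atoms are the six ring atoms of the reactant as drawn, C2, C8, C6, C9, N5 and N1: at them C2-N1 and C9-N5 break, C2-C8 and C6-C9 rise to double bonds, N5-N1 rises to a triple bond and C8-C6 drops to a single bond. At the transition state the labelled atoms bear about as much charge, signs aside, as at the reactant end of the path. Of every 100 steps computed alike whose labelled atoms bear about as much charge, signs aside, at the transition state, acetonitrile in the conductor-like model lowers the barrier in 48, leaves it about the same in 35 and raises it in 17: this step is one of the 17 with the higher barrier; in SMD acetonitrile raises this step's barrier.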